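Which groups sit on or next to the reacting atoms of `[CH2:2]=[O+:9][O-:3].C[Si](C)(C)O[CH:6]=[CH2:5]>>C[Si](C)(C)O[C@H:6]1[CH2:2][O:9][O:3][CH2:5]1`? C6 bears one hydrogen and the oxygen of the trimethylsiloxy group. C5 is a methylene end, and C2 is a methylene end as well. O9 stands between C2 and O3, with the formal positive charge on O9 and the formal negative charge on O3.

As drawn, from left to right, this step is a 1,3-dipolar cycloaddition of a carbonyl oxide to an alkene.

What is each molecule? On the left stand two partners. The carbonyl oxide `[CH2:2]=[O+:9][O-:3]` is a chain of one carbon and two oxygens, drawn with a double bond between C2 and O9. The alkene `[CH2:5]=[CH:6]O[Si](C)(C)C` is drawn with its double bond between C6 and C5. On the right stands one molecule, `C[Si](C)(C)OC1COOC1`, a five-membered ring of three carbons and two oxygens that carries the trimethylsiloxy group on one carbon.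

Which bonds are new on the product side? C2-C6 forms, and O3-C5 forms.

Which bonds are gone? No bond breaks. C2-O9 drops to a single bond, and C6-C5 drops to a single bond. The product is drawn with no formal charge on O9 or O3.

Both levels are run on one set of geometries, from B3LYP-D3(BJ)/def2-SVP; the energies are electronic, in the gas phase; by reaction energy is meant the difference between the separate, relaxed molecules of the two sides. This step's reaction energy is -64.9 kcal/mol at B3LYP-D3(BJ)/def2-SVP and -67.3 kcal/mol at ωB97M-V/def2-TZVP; the shift is -2.4 kcal/mol. For this class (241 counted steps), the shift has its median at -4.2 kcal/mol; -5.1 kcal/mol to -3.0 kcal/mol holds eight of ten; this step, one of those counted, lies over that span. On a further step of the class, the class's rule gives its reaction energy at ωB97M-V/def2-TZVP as the one at B3LYP-D3(BJ)/def2-SVP less 4.2 kcal/mol, allowing 1.2 kcal/mol, as far as that span reaches from the median; it is the shift's spread that the margin measures: how near either level comes to the true value is another matter. On this step: -64.9 kcal/mol less 4.2 kcal/mol gives -69.1 kcal/mol, where ωB97M-V/def2-TZVP gives -67.3 kcal/mol; 1.8 kcal/mol apart, outside the margin.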